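Start with the groups at the labelled atoms, and read them off this reaction as drawn: `CCO[C@@]1(C)C[C@@H:8]2[N:1]=[N:6][C@@:5]1(C)[N:4]=[N:9]2>>CCO[C@@]1(C)C[CH:8]=[N:1][N:6]=[C:5]1C.[N:9]#[N:4]`. As drawn, from left to right, this step is a retro-Diels-Alder loss of dinitrogen from the bicyclic adduct of an azine and an alkene. What sits at C5? A methyl group and three ring neighbours: N4, N6 and a quaternary ring carbon that carries an ethoxy group and a second methyl group. What sits at C8? A hydrogen and three ring neighbours: N1, N9 and a methylene carbon, which is joined to that ethoxy-bearing carbon. So C5 and C8 are the two bridgeheads of the reactant, and you can count three bridges of two atoms between them. One bridge is N1 and N6, joined by a double bond. One is N4 and N9, also joined by a double bond. The third is the pair of carbons, methylene and ethoxy-bearing. Any two bridges make a six-membered ring with the bridgeheads, so the reactant holds three such rings. None of the four nitrogens bears a hydrogen or a group.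

Which bonds change? Two bonds break: C5-N4 and N9-C8. N4-N9 rises to a triple bond, and this pair of atoms leaves as `N#N`. What happens in the other nitrogen bridge? N1-N6 drops to a single bond, C5-N6 rises to a double bond, and C8-N1 rises to a double bond. The carbon bridge has no bond on the list of changes, and the ethoxy group stays on its ring carbon. What is new in `CCO[C@@]1(C)C[CH:8]=[N:1][N:6]=[C:5]1C`? Of the three rings one remains, and it now holds two carbon-nitrogen double bonds, one at C5, which still bears its methyl group, and one at C8, which still bears its hydrogen.

In this class one molecule passes through the saddle point; level, geometries and harmonic frequencies: B3LYP-D3(BJ)/def2-SVP; an ideal gas, 298.15 K, 1 atm; barriers count from the reactant at its lowest located minimum. Added here are the changes in zero-point energy and thermal enthalpy and the entropy term, which is minus the temperature times the change in entropy. This reaction's barrier: 8.8 kcal/mol in electronic energy, 6.5 kcal/mol in free energy; the correction is -2.3 kcal/mol. By itself the entropy term is -0.7 kcal/mol: on one molecule's way to the saddle point, translation and nearly all rotation stay as they were. 214 reactions of the class are counted: their median correction is -2.2 kcal/mol, and four of five run from -2.4 kcal/mol to -1.9 kcal/mol; here it lies inside that range. For a further reaction of the class: its electronic barrier less 2.2 kcal/mol, margin 0.3 kcal/mol: enough in at least four of five counted reactions. Here: 6.6 kcal/mol with the median correction, 6.5 kcal/mol by the calculation: 0.1 kcal/mol apart, inside the margin.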